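`OC(O)[OH:6].C=[CH:2][CH:8]=O`

Picture somebody handed only the two drawings. The forecaster reasoned that everything would have to happen inside one small ring made of O6, H6, C2 and C8. It thought that the moving hydrogen would be forced to sit at a sharp angle between its two neighbours, and that orbital overlap in such a ring would be poor. That, in the forecaster's view, should be the main source of the cost.

Let me set the scene properly, so that you can follow the names: partner A is `OC(O)[OH:6]`, which bears H6 and O6, and partner B is `C=[CH:2][CH:8]=O`, which bears C2 and C8. Read the drawings with me. In partner A, O6 carries H6, and O6 sits on a carbon that bears two further hydroxyl groups. In partner B, C2 is one end of the vinyl group and C8 is the formyl carbon next to it. Which bonds must change? O6-H6 breaks and C8-C2 breaks. H6-C2 forms and O6-C8 forms. What leaves the scene is `O=COC(O)O` and `C=C`.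

Did the forecaster see anything that would help? It reasoned that the formyl carbon should accept O6 with some stabilisation. It thought that the two neighbouring hydroxyl groups would make the proton easier to give away. It judged that this help would not be enough, and it expected no relief from the surroundings. The forecaster argued that cutting a carbon-carbon bond beside a carbonyl group while a proton crosses to carbon should be costly in itself. On geometry, it pictured a new oxygen-carbon bond that would be partly made and still stretched against the final ester bond. It expected the hydrogen to be about midway in its flight toward C2. The forecaster concluded that neither side would prevail, and that the transition state should therefore be central.

Now to the calculation, and geometry comes before energy. The reacting atoms form a ring of four atoms at the saddle point, with a single imaginary frequency of 1506i cm-1. Where is the hydrogen? The optimised structure has an O6-H6 distance of 1.33 Å at the transition state and an H6-C2 distance of 1.30 Å. The forecast of 1.40 Å for H6-C2 was 0.10 Å too long, which counts as a hit. For scale, the finished contact shows an H6-C2 distance of 1.09 Å at the product end of the path.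

What about the oxygen on its way to the formyl carbon? The saddle point shows an O6-C8 distance of 1.61 Å at the transition state, and beside it stands a C8-C2 distance of 1.79 Å. On this length, the forecast of 1.85 Å for O6-C8 was 0.24 Å too long.

How far along is the whole event? A word on conventions before you read any such figure: charges are IAO charges and bond orders are Wiberg bond orders in the IAO basis, at B3LYP-D3(BJ)/def2-SVP. With that settled, H6-C2 has covered 45% of the way to its product bond order at the transition state, and O6-C8 has covered 56% of the way to its product bond order. For the two bonds that break, O6-H6 has covered 63% of the way to its product bond order, and C8-C2 has covered 46% of the way to its product bond order. Over the set, on average the four forming and breaking bonds stand at 53% of their change in bond order. As for where the saddle point lies, the blind forecast that the transition state would be central holds: this is a central transition state.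

You will want to know what it costs to bring each molecule into that shape. One more convention is needed here: unless something else is named, an energy here is an electronic energy at ωB97M-V/def2-TZVP on geometries from B3LYP-D3(BJ)/def2-SVP in the gas phase, and a barrier is counted from the complex of the two partners. Splitting the climb into its parts, the 42.6 kcal/mol of electronic energy to distort partner A, the 38.8 kcal/mol of electronic energy to distort partner B and the electronic interaction energy of -26.2 kcal/mol between them add up to the barrier of 55.2 kcal/mol in electronic energy above the separated molecules at B3LYP-D3(BJ)/def2-SVP in the gas phase.

And how high is the climb from the complex itself? The computed answer is a 70.6 kcal/mol barrier in electronic energy above the complex of the two partners at ωB97M-V/def2-TZVP//B3LYP-D3(BJ)/def2-SVP in the gas phase. The blind forecast of 55.0 kcal/mol for the barrier in electronic energy above the complex of the two partners at ωB97M-V/def2-TZVP//B3LYP-D3(BJ)/def2-SVP in the gas phase was 15.6 kcal/mol too low.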